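`N#CC[C:2]#[N+:1][S-:7].COC[C:9](c1ncco1)=[O:6]`

Reading the left side as drawn, a cyanomethyl group sits on C2 of `N#CC[C:2]#[N+:1][S-:7]`; that carbon is triple-bonded to N1, which carries the plus charge, and S7 on N1 carries the minus charge. The other molecule, `COC[C:9](c1ncco1)=[O:6]`, is a ketone: its carbonyl carbon C9 bears a methoxymethyl group and an oxazole ring, attached through the ring carbon that lies between the ring nitrogen and the ring oxygen, and O6 is the carbonyl oxygen. On the right side stands `COC[C@:9]1(c2ncco2)[S:7][N:1]=[C:2](CC#N)[O:6]1`.

The step drawn here, read from left to right, is a 1,3-dipolar cycloaddition of a nitrile sulfide to a carbonyl group.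

Two bonds form: C2-O6 joins the end carbon of the nitrile sulfide to the carbonyl oxygen, and S7-C9 joins the sulfur to the carbonyl carbon. No connection between two atoms is gone on the product side; what changes at the old multiple bonds is their order. O6-C9, the carbonyl double bond, drops to a single bond. C2-N1, drawn triple on the left, is drawn double on the right. The plus and minus charges on N1 and S7 are absent from the product as drawn. The two molecules have become one, with a new five-membered ring made of one oxygen, one sulfur, one nitrogen and two carbons. In that ring, S7 has gone from one neighbour to two, N1 and C9. C9 is bonded to O6, S7, the methoxymethyl carbon and the oxazole ring, four different neighbours, and it is drawn with one definite configuration.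

Both levels are run on one set of geometries, from B3LYP-D3(BJ)/def2-SVP; reaction energies are differences between the separate, relaxed molecules of the two sides; all energies are electronic energies in the gas phase.

For this step the calculation gives a reaction energy of -29.0 kcal/mol at B3LYP/def2-SVP and of -37.9 kcal/mol at B3LYP-D3(BJ)/def2-SVP; that is a shift of -8.9 kcal/mol.

Among the 63 steps counted for this class, the median shift is -7.3 kcal/mol and eight of ten fall between -9.4 kcal/mol and -5.6 kcal/mol; this step is among those counted and lies inside that span.

With a further step of this class in hand, take 7.3 kcal/mol off its reaction energy at B3LYP/def2-SVP to estimate the one at B3LYP-D3(BJ)/def2-SVP, usually to within 2.1 kcal/mol, that span's farthest reach from its median; that margin is on the change of level alone.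

Applied to this step, the rule turns -29.0 kcal/mol into -36.3 kcal/mol (less 7.3 kcal/mol); the calculation at B3LYP-D3(BJ)/def2-SVP has -37.9 kcal/mol; 1.6 kcal/mol apart, inside the margin.

How often such an estimate holds was counted on some computed cases of the class; for further cases it may hold less often.

This step's reaction energy is better taken from ωB97M-V/def2-TZVP, which on the same geometries gives -45.9 kcal/mol.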